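Student: Here is my step, `CC(C)(C)c1cccc([CH:3]=[O+:4][BH3-:6])c1>>CC(C)(C)c1cccc([CH2:3][O:4][BH2:6])c1`: what does the path from the left side to the right side look like?

Tutor: Begin with what the drawing asks for: H6-C3 forms and B6-H6 breaks. On top of that, C3-O4 drops to a single bond.

Take the left side now, `[BH3-:6][O+:4]=[CH:3]c1cccc(C(C)(C)C)c1`. Here C3 carries one hydrogen and the benzene ring, and it is doubly bonded to O4. O4 holds a formal plus charge, and its other neighbour is B6. B6 holds a formal minus charge and three hydrogens, and H6 is one of them. The ring also bears a tert-butyl group, with one ring carbon between the carbon that holds that group and the carbon that holds C3.

Now the right side, `[BH2:6][O:4][CH2:3]c1cccc(C(C)(C)C)c1`. C3 carries two hydrogens, the former H6 among them, and stays joined to the ring and to O4. O4 has single bonds to C3 and to B6, and the drawing shows no formal charge anywhere. Count the hydrogens on both sides: B6 goes from three to two, and C3 goes from one to two. C3 and B6 are both bonded to O4, so H6 moves between two neighbours of the same atom. Neither the ring nor the tert-butyl group takes part in the bonds drawn as changing.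

As drawn, from left to right, this step is a hydride shift from boron to carbon in the Lewis adduct of a borane and a carbonyl compound.

Distances and energies need a common footing as we walk along the path. The level is B3LYP-D3(BJ)/def2-SVP in the gas phase and the energies are given in electronic energy, unless something else is named; a barrier is counted from the minimum at the reactant end of the path. The bond orders are of Wiberg's kind, in the IAO basis. The path runs in one stage.

Watch H6 now, with its distances to C3 and to B6. At 2% of the stretch of the path in which the bonds change the electronic energy at B3LYP-D3(BJ)/def2-SVP in the gas phase is 15.5 kcal/mol above the minimum at the reactant end of the path, with H6-C3 at 2.17 Å (bond order 0.04), B6-H6 at 1.24 Å (0.91).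

Where does the transition state lie? The transition state lies at 18% of the stretch of the path in which the bonds change.

How far have the bond changes come at that point? Judged by how far the bond changes have come at the transition state, 14% on average (under 40% early, over 60% late), the transition state is early; the per cent of the stretch says where it lies on the way, which is another measure.

How high does the transition state stand? The calculation gives a barrier in electronic energy above the minimum at the reactant end of the path at B3LYP-D3(BJ)/def2-SVP in the gas phase that comes to 16.1 kcal/mol. Right beside it stands a barrier in electronic energy above the minimum at the reactant end of the path at ωB97M-V/def2-TZVP//B3LYP-D3(BJ)/def2-SVP in the gas phase that comes to 14.0 kcal/mol.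

Look at H6 once more, with C3 and B6 as its two neighbours. At 100% of the stretch of the path in which the bonds change the electronic energy at B3LYP-D3(BJ)/def2-SVP in the gas phase is 7.5 kcal/mol below the minimum at the reactant end of the path, with H6-C3 at 1.12 Å (bond order 0.88), B6-H6 at 2.04 Å (0.04).

The point at 100% of that stretch is not the path's end: its energy stands 22.2 kcal/mol above the minimum at the product end of the path. The computed step as a whole has a reaction energy in electronic energy between the minima at the two ends of the path at B3LYP-D3(BJ)/def2-SVP in the gas phase that comes to -29.7 kcal/mol.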